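The groups on and next to the reacting atoms can be read from the drawn reaction, `CCC(=O)[C:8](COC/[CH:9]=[CH:4]/[CH:5]=[CH2:6])=[CH2:2]>>CCC(=O)[C@@:8]12COC[C@H:9]1[CH:4]=[CH:5][CH2:6][CH2:2]2`. As drawn, from left to right, this step is an intramolecular Diels-Alder reaction. The reactant is one open chain that carries both the diene and the alkene. C8 bears no hydrogen: it holds the carbonyl carbon of a propanoyl group, a methylene of the tether and, by its double bond, C2, a methylene end. The ketone carbonyl therefore stands directly on the alkene. The tether runs from C8 through a methylene, an ether oxygen and a second methylene to C9, which makes three atoms between the two reacting ends. The diene spans C9, C4, C5 and C6. C9 and C4 share a double bond drawn trans, C4 and C5 a single bond, and C5 and C6 a double bond. C9, C4 and C5 each bear one hydrogen, and C6 is a second methylene end. Two bonds form: C6-C2 joins the two methylene ends, and C9-C8 joins the two carbons that carry the tether. C5-C4 rises to a double bond. C6-C5 drops to a single bond, C4-C9 drops to a single bond and C2-C8 drops to a single bond. The propanoyl group and the ether oxygen keep their bonds as drawn. The product `CCC(=O)[C@:8]12[CH2:2][CH2:6][CH:5]=[CH:4][C@@H:9]1COC2` holds a new six-membered carbocycle of C8, C9, C4, C5, C6 and C2, fused at C8 and C9 to a new five-membered ring that contains the ether oxygen. C8 is now a quaternary carbon bearing the propanoyl group, and C9 is a ring-fusion carbon bearing one hydrogen. The geometries come from B3LYP-D3(BJ)/def2-SVP; the barriers, electronic energies in the gas phase, count from the reactant at its lowest located minimum. This step's barrier reads 23.6 kcal/mol at M06-2X/def2-TZVP and 24.0 kcal/mol at ωB97M-V/def2-TZVP, a move by +0.4 kcal/mol. Over 329 steps of the class, computed alike, that change has a median of +0.2 kcal/mol; its middle eight tenths run from -0.2 kcal/mol to +0.7 kcal/mol: this step lies inside that span. The class's median move, +0.2 kcal/mol, is small: what counts on a next step of this class computed alike is the allowance: the barrier at M06-2X/def2-TZVP with the median added came within 0.5 kcal/mol of the barrier at ωB97M-V/def2-TZVP in eight of ten or more of these steps. For this step too the sum came within the allowance: 23.8 kcal/mol, 0.2 kcal/mol from its barrier at ωB97M-V/def2-TZVP.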